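The bonds to make and break are read from `CC(C)[C:8]#[N+:3][C-:9](C)[CH:6]=[C:5](C)[CH3:7]>>CC(C)/[CH:8]=[N:3]/[C:9](C)=[CH:6]\[C:5](C)=[CH2:7]`: H7-C8 forms and H7-C7 breaks. As drawn, from left to right, this step is a [1,6] shift of hydrogen from a methyl group, cis to the dipole on the far carbon of the vinyl group, to the nitrile carbon of a C-vinyl nitrile ylide, giving a 2-azatriene. The reactant is an open chain with formal charges on two neighbouring atoms: N3 carries the plus charge and C9 the minus charge. N3 is triple-bonded to C8, whose one other substituent is an isopropyl group. C9 carries a methyl group and is joined to C6, which bears one hydrogen and a double bond to C5. C5 carries two methyl groups, and the carbon of one of them, C7, bears H7. The chain from C7 to C8 runs through C5, C6, C9 and N3, and H7 passes from C7 to C8. The product carries no formal charges. In it, C8 bears the former H7 and the isopropyl group, and its link to N3 is drawn double. C7-C5 rises to a double bond, which makes C7 a methylene end. C6-C9 rises to a double bond, and C5-C6 drops to a single bond. The level is B3LYP-D3(BJ)/def2-SVP throughout, and the kind of energy is electronic; each barrier stands above the reactant at its lowest located minimum; a solvent model enters by single points alone, on the geometries optimised in the gas phase. In a conductor-like polarizable continuum model of acetonitrile this step's barrier is 11.9 kcal/mol; in the SMD (solvation model based on density) continuum model of acetonitrile it is 12.8 kcal/mol: a change of +0.9 kcal/mol. Looking at all 166 counted steps of this class, eight of ten shifts lie from +0.5 kcal/mol to +0.8 kcal/mol, around a median of +0.6 kcal/mol; this step is one of the counted; it lies above that span. If a further step of this class is in question, the barrier in the SMD model of acetonitrile is estimated as the one in the conductor-like model of acetonitrile plus 0.6 kcal/mol; that estimate has a margin of 0.2 kcal/mol (so far does the span reach from its median); such a margin leaves each model's own error aside. This step's barrier by the rule is 11.9 kcal/mol plus 0.6 kcal/mol, which is 12.5 kcal/mol; the calculation in the SMD model of acetonitrile gives 12.8 kcal/mol, a distance of 0.3 kcal/mol, outside the margin; the barrier in the conductor-like model of acetonitrile, left as it is, lies 0.9 kcal/mol from the value computed in the SMD model of acetonitrile.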